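How high is the barrier of `O=C(c1cc[c:8]([C:6](=O)[N:1]=[N+:5]=[N-:3])cc1)C(F)(F)F>>[N:3]#[N:5].O=C(c1cc[c:8]([N:1]=[C:6]=O)cc1)C(F)(F)F`, and what does its transition state look like?

The forecaster pictured the answer from the structures alone: the ring would shift from C6 to N1 while dinitrogen would depart. Let us hold that thought and read the drawing with care, one atom at a time.

The step drawn here, read from left to right, is a Curtius rearrangement.

On the left, C8 is a ring carbon joined to C6. C6 carries the carbonyl oxygen and the chain of three nitrogens, N1, N5 and N3, with N1 as the inner one. The ring carbon opposite C8 carries the trifluoroacetyl group. On the right, N5 and N3 have left as dinitrogen, and N1 now stands on the ring. Two bonds must break, C8-C6 and N1-N5, and one must form, C8-N1. C6-N1 rises to a double bond, N5-N3 rises to a triple bond, and C6 ends up as the carbon of the isocyanate group.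

Now follow the forecaster a little further, because two separate questions come out of this reading. The first is the height of the climb. The forecaster reasoned that a ring rich in electrons should help the migration. It argued that the migrating carbon should donate into an electron-poor nitrogen. It reasoned that the trifluoroacetyl group should pull electron density away from C8. The forecaster concluded that the shift should be somewhat less easy than for plain phenyl, with a barrier raised a little, and it guessed a figure on that reasoning.

The second question is the shape of the saddle point. The forecaster expected that N1-N5 would have to stretch considerably before C8 could bond to N1. It expected C8-N1 to be only partly formed at that point, and it guessed a length for each of the two bonds. The forecaster judged that bond breaking and bond making should be about equally advanced, so that the transition state should be central.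

With those expectations on the table, we can turn to the calculation, and I will take them in the same order. One convention comes with the energies: energies are given in enthalpy at ωB97M-V/def2-TZVP//B3LYP-D3(BJ)/def2-SVP in the gas phase, unless something else is named, and a barrier is counted from the minimum at the reactant end of the path. The calculation gives a 29.0 kcal/mol barrier in enthalpy above the minimum at the reactant end of the path at ωB97M-V/def2-TZVP//B3LYP-D3(BJ)/def2-SVP in the gas phase. The blind forecast of 28.5 kcal/mol for the barrier in enthalpy above the minimum at the reactant end of the path at ωB97M-V/def2-TZVP//B3LYP-D3(BJ)/def2-SVP in the gas phase lies 0.5 kcal/mol under the calculated value and counts as a hit. For the whole step it has a reaction energy in enthalpy between the minima at the two ends of the path at ωB97M-V/def2-TZVP//B3LYP-D3(BJ)/def2-SVP in the gas phase that comes to -57.0 kcal/mol. The path has a single stage.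

Now for the geometry, one bond at a time. Along the nitrogen chain the optimised structures have N1-N5 at 1.24 Å at the reactant end of the path and N1-N5 at 1.78 Å at the transition state. The forecast of 1.75 Å for N1-N5 is 0.03 Å shorter than the calculated value and counts as a hit.

For the new bond the calculation has C8-N1 at 1.38 Å at the product end of the path and C8-N1 at 2.11 Å at the transition state. The forecast of 2.05 Å for C8-N1 is 0.06 Å shorter than the calculated value and counts as a hit.

The bond that ties the ring to its old carbon runs from C8-C6 at 1.49 Å at the reactant end of the path to C8-C6 at 1.56 Å at the transition state.

Lengths alone leave open how far each bond has come, so we need one more measure, and here bond orders are Wiberg bond orders in the IAO basis and charges are IAO charges, at B3LYP-D3(BJ)/def2-SVP. The saddle point shows a bond order of 0.50 for N1-N5 at the transition state, a bond order of 0.18 for C8-N1 and a bond order of 0.79 for C8-C6. The atoms of the breaking nitrogen bond can be read the same way. The calculation has N5 with a charge of 0.36 e at the reactant end of the path and N5 with a charge of 0.15 e at the transition state. Its partner shows N1 with a charge of -0.32 e at the reactant end of the path and N1 with a charge of -0.26 e at the transition state.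

The motion across the saddle point is worth a look as well, and it comes with a single imaginary frequency of 576i cm-1. Of the stretching of the three forming and breaking bonds in the imaginary mode, N1-N5 makes up 69%, and of the stretching of the three forming and breaking bonds in the imaginary mode, C8-N1 makes up 29%.

Put the bonds side by side now. N1-N5 is further along than C8-N1 at the transition state, and at the transition state, N1-N5 is further along than C8-C6. N1-N5 stands at 65% of its change in bond order at the transition state, while C8-N1 stands at 16% of its change in bond order. C8-C6 stands at 22% of its change in bond order. Contrary to the guess that breaking and making would be about equally advanced, the breaking of N1-N5 runs ahead of the making of C8-N1. The three forming and breaking bonds have made 34% of their change in bond order on average. On the look of the saddle point, the blind forecast that the transition state would be central does not hold: the transition state is early.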